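`CC(=O)[N:5]=[S@@:2](c1ccccc1Cl)[CH2:6][C:3](C)=[CH2:4]`

C4-N5 forms in `CC(=O)[N:5]=[S@@:2](c1ccccc1Cl)[CH2:6][C:3](C)=[CH2:4]>>CC(=O)[N:5]([CH2:4][C:3](C)=[CH2:6])[S:2]c1ccccc1Cl`.

C6-S2 breaks in the same step.

As drawn, from left to right, this step is a [2,3] rearrangement of an allyl sulfilimine to an N-allyl sulfenamide.

What is bound to sulfur in the reactant? S2 has three partners: N5 through a double bond, C6, and a chlorophenyl ring with its chlorine atom on the ring carbon next to the one bonded to S2. S2 is drawn as a stereocentre.

What stands at the nitrogen end? N5 bears an acetyl group, joined through the carbonyl carbon. In the reactant its one other partner is S2.

What does the carbon chain look like? C6 is a methylene group between S2 and C3. C3 bears a methyl group and is joined by a double bond to C4, a terminal methylene group. N5 and C4 are linked in the reactant through S2, C6 and C3.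

Which other bonds differ between the two drawings? C3-C6 rises to a double bond, and C4-C3 drops to a single bond. The link between sulfur and nitrogen is drawn double in the reactant and single in the product.

What does the product look like at these atoms? N5 has three partners: the acetyl group, S2 and C4. C4 is now a methylene group between N5 and C3, and C6 is a terminal methylene group. S2 has two partners, N5 and the chlorophenyl ring, and the product has no stereocentre as drawn.

Nothing was optimised in a solvent model: the gas-phase geometries are kept, and the energy in such a model is computed on them as they are; barriers are heights above the reactant at its lowest located minimum; all barriers rest on electronic energies from B3LYP-D3(BJ)/def2-SVP.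

For this step the calculation gives a barrier of 12.4 kcal/mol in a conductor-like polarizable continuum model of acetonitrile and of 11.6 kcal/mol in the SMD (solvation model based on density) continuum model of acetonitrile; that makes a shift of -0.8 kcal/mol.

Across the 43 steps counted in this class, the same change of model shifts the barrier by -0.7 kcal/mol in the median, and by -0.8 kcal/mol to -0.4 kcal/mol in eight of ten; this step, itself counted, lies at the lower edge of that span.

If a further step of this class is in question, the class's rule gives that step's barrier in the SMD model of acetonitrile as the one in the conductor-like model of acetonitrile less 0.7 kcal/mol, the margin being 0.3 kcal/mol, the span's greatest distance from the median; the margin speaks of the shift alone and leaves open whether either model is right.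

On the present step 12.4 kcal/mol less 0.7 kcal/mol comes out at 11.7 kcal/mol, while the SMD model of acetonitrile gives 11.6 kcal/mol; the two lie 0.1 kcal/mol apart, inside the margin; the barrier in the conductor-like model of acetonitrile, left as it is, lies 0.8 kcal/mol from the value computed in the SMD model of acetonitrile. On the same geometries the more reliable ωB97M-V/def2-TZVP puts this step's gas-phase barrier 10.1 kcal/mol higher than B3LYP-D3(BJ)/def2-SVP does.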